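Notes to self on the carbamoyl shift that closes an aziridine. The forecaster could see the two drawn structures, `CC(=O)CN(N)C(N)=O` going to `C[C@]1(OC(N)=O)CN1N`, the list of bonds that change, and the method to be used. It could see no energy, no geometry and no bond order from the calculation.

What the drawings say, with labels as in `C[C:8](C[N:2](N)[C:6](N)=O)=[O:5]>>C[C@:8]1([O:5][C:6](N)=O)C[N:2]1N`. C8 is the ketone carbon and carries the oxygen O5. N2 sits one methylene away from C8 and bears an amino group and the carbamoyl carbon C6. In the product N2-C8 is a new bond, so a three-membered ring closes from N2, the methylene carbon and C8. C6-O5 forms and N2-C6 breaks, so the carbamoyl group ends up on oxygen. C8-O5 drops to a single bond. The four reacting atoms N2, C8, O5 and C6 make a ring of four at the transition state.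

Now the forecast. The forecaster reasoned that the ketone oxygen would be a poor nucleophile. It thought that the carbamoyl carbon would be deactivated toward attack by the two nitrogen donors next to it. It reasoned that N2 would give up its amide-type delocalization as the link to the carbamoyl carbon stretches. The forecaster judged that the product would be worse off than the reactant, and it expected the step to cost energy overall. The forecaster concluded that the transition state should look like the product. It expected a barrier of the kind that goes with a geometrically awkward rearrangement. For the two new bonds, the forecaster pictured distances that would lie inside contact range yet beyond the final values. It guessed that ring closure onto the ketone carbon should trail the acyl transfer, so that the nitrogen-carbon distance would be the longer of the two.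

Now the calculation, geometry to begin with. The saddle point has a single imaginary frequency of 374i cm-1, and its reacting bonds stand at 1.52 Å for N2-C8 and 1.81 Å for C6-O5 and 1.65 Å for N2-C6 at the transition state. For reference, the ends of the path give N2-C8 measuring 1.44 Å at the product end of the path and C6-O5 measuring 1.36 Å. The old bond starts from N2-C6 measuring 1.39 Å at the reactant end of the path.

A convention before the bond orders: charges are IAO charges and bond orders are Wiberg bond orders in the IAO basis. The calculation gives an N2-C8 bond order of 0.77 at the transition state and a C6-O5 bond order of 0.43. In terms of progress, N2-C8 has covered 79% of the way to its product bond order, while C6-O5 has covered 43% of the way to its product bond order. For the breaking bond, N2-C6 has covered 42% of the way to its product bond order. The guess that ring closure would trail the acyl transfer does not hold: N2-C8 is both further along and shorter than C6-O5 at the transition state. Overall, on average the three forming and breaking bonds stand at 55% of their change in bond order. On the shape of the path, along the path the bonds change in one stage. The motion at the saddle point is worth a note: C6-O5 makes up 79% of the stretching of the three forming and breaking bonds in the imaginary mode. The oxygen picks up charge on the way, with the calculation giving a charge of -0.41 e on O5 at the reactant end of the path and a charge of -0.57 e on O5 at the transition state.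

Energies next, and their convention: the level is B3LYP-D3(BJ)/def2-SVP in the gas phase and the energies are given in electronic energy, unless something else is named; a barrier is counted from the minimum at the reactant end of the path. The calculation gives a reaction energy of 27.7 kcal/mol in electronic energy between the minima at the two ends of the path at B3LYP-D3(BJ)/def2-SVP in the gas phase. As for the climb, on this one geometry the barrier in electronic energy above the minimum at the reactant end of the path in the gas phase comes to 60.6 kcal/mol at M06-2X/def2-TZVP, 61.0 kcal/mol at ωB97M-V/def2-TZVP and 64.8 kcal/mol at B3LYP-D3(BJ)/def2-SVP.

Item by item, then. On the barrier: the blind forecast of 55.0 kcal/mol for the barrier in electronic energy above the minimum at the reactant end of the path at B3LYP-D3(BJ)/def2-SVP in the gas phase came out 9.8 kcal/mol too low. On the position of the saddle point: the blind forecast that the transition state would be late does not hold: the transition state is central. On the ring-closing distance: the blind forecast of 1.95 Å for N2-C8 at the transition state came out 0.43 Å too long. On the acyl-transfer distance: the forecast of 1.85 Å for C6-O5 came out 0.04 Å too long, which counts as a hit.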